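The reaction `C1[CH:2]=[CH:3][CH:6]=[CH:8]1.CN(C)/[CH:1]=[CH:5]/C#N>>CN(C)[C@@H:1]1[C@H:2]2C[C@H:8]([CH:6]=[CH:3]2)[C@H:5]1C#N` has to make two new bonds, C2-C1 and C8-C5; C2-C3, C6-C8 and C1-C5 each drop to a single bond, and C3-C6 rises to a double bond. As drawn, from left to right, this step is a Diels-Alder reaction. The left side holds two molecules. One is cyclopentadiene, a five-membered carbocycle in which the double bonds C2-C3 and C6-C8 are linked through the single bond C3-C6, while an unlabelled methylene carbon closes the ring between C2 and C8. The other is an open-chain alkene with its double bond at C1-C5; C1 bears a dimethylamino group, C5 bears a cyano group, and the two groups stand trans across that bond as drawn. The right side holds one molecule, a norbornene. Every atom of the two reactants reappears in it, with no fragment lost. Its six-membered ring runs through C1, C2, C3, C6, C8 and C5, and the methylene carbon of the former cyclopentadiene bridges the two bridgehead atoms C2 and C8. The dimethylamino and cyano groups now stand on adjacent ring carbons. C1, C2, C5 and C8 are stereocentres, each drawn with a defined configuration. A single level serves throughout, B3LYP-D3(BJ)/def2-SVP in the gas phase, for geometries and harmonic frequencies too; in this class two molecules become one; a reaction energy here is the product side's energy less the reactant side's, taken between the separate, relaxed molecules of the two sides. This step has an electronic reaction energy of -14.3 kcal/mol; with zero-point energy it stands at -9.5 kcal/mol: a correction of +4.8 kcal/mol. Every vibration keeps some energy even at absolute zero, its zero-point energy; where two molecules join, part of their translation and rotation turns into new vibrations, which add to the product side's zero-point energy. Leaving the class aside and counting all 22,029 computed steps in which two molecules become one, none larger than 28 non-hydrogen atoms, the correction has a median of +4.5 kcal/mol, and four in five lie between +3.4 kcal/mol and +5.6 kcal/mol; where no class is known, add 4.5 kcal/mol to the electronic reaction energy and keep a margin of 1.1 kcal/mol. That count is mostly of cycloadditions, though, and a whole class of any kind can lie outside its margin. +5.1 kcal/mol is the median correction of 4,083 counted steps of this one class; four in five of them lie from +3.6 kcal/mol to +5.6 kcal/mol; this step's own correction lies inside that range. To estimate the reaction energy with zero-point energy of a further step of this class, add 5.1 kcal/mol to its electronic reaction energy and allow 1.5 kcal/mol, that range's farthest reach from its median; neither margin says how accurate a reaction energy is at this level: each measures the spread of the correction. Worked on this step, the rule by the count of molecules gives -9.8 kcal/mol; computed: -9.5 kcal/mol; 0.3 kcal/mol apart, inside the count's margin of 1.1 kcal/mol. The class's rule yields -14.3 kcal/mol plus 5.1 kcal/mol, that is -9.2 kcal/mol, and leaves 0.3 kcal/mol to the computed -9.5 kcal/mol: inside the class's margin of 1.5 kcal/mol; of the two rules neither lands nearer.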